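The ring of atoms in which the bonds change lies in `N[C:1](=[O:2])/[C:4](N)=[C:9](\N)O>>N[C:1]1=[C:4](N)[C@:9](N)(O)[O:2]1`: at the saddle point it holds the four reacting atoms C1, C4, C9 and O2.

The steps of one class all share one pattern of changing bonds between the same elements; in this step a carbon-oxygen bond forms, a carbon-carbon single bond becomes a double bond, a carbon-carbon double bond becomes a single bond and a carbon-oxygen double bond becomes a single bond; the members are steps that start from one molecule, taken from a public data set and computed anew. For the class it counts which bonds change and which of them share an atom, nothing else in the molecule; no member has more than 8 non-hydrogen atoms.

What is the reactant? It is an open chain of three carbons, C1, C4 and C9, with an amino group on each of them. C1 is the carbon of a primary amide group, and O2 is its carbonyl oxygen, joined to C1 by a double bond. C4 and C9 share a double bond, and C9 bears a hydroxyl group beside its amino group.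

Which bonds change? O2 bonds to C9, the other end of the chain, and the C9-O2 bond is new. C9-C4 drops to a single bond, C1-C4 rises to a double bond, and C1-O2 drops to a single bond.

What is new in the product? It is a four-membered ring of three carbons and one oxygen, with its double bond between C1 and C4. C9 is now a ring carbon with four single bonds, to O2, C4, the hydroxyl oxygen and the amino nitrogen, and it is a stereocentre with one configuration drawn.

Both barriers count from the minimum at the reactant end of the path, at B3LYP-D3(BJ)/def2-SVP in the gas phase, with geometries and harmonic frequencies of that level; in this class one molecule passes through the saddle point. To the electronic barrier is added the change in zero-point energy, the energy that a molecule's vibrations keep even at absolute zero. A correction of -1.3 kcal/mol leads from this step's barrier of 51.8 kcal/mol in electronic energy to 50.5 kcal/mol with zero-point energy. Among 108 steps of this class the correction runs from -1.6 kcal/mol to -0.3 kcal/mol in four cases of five, with -0.9 kcal/mol as its median; the step told here lies inside that range. With only the electronic barrier of a further step in hand: take off 0.9 kcal/mol, keep 0.7 kcal/mol as margin; at least four of five counted steps lay inside. Applied here the rule yields 50.9 kcal/mol, the calculation 50.5 kcal/mol; that leaves 0.4 kcal/mol, which is inside the margin.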